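`COC(=O)O[C:9]1=[C:2](Cl)[C:6](=[O:8])[C:4](=[O:7])[O:3]1>>COC(=O)O[C:9]([C:2](Cl)=[C:6]=[O:8])=[O:3].[C-:4]#[O+:7]`

`CC(=O)c1ccc([C:9]2=[C:2](Cl)[C:6](=[O:8])[C:4](=[O:7])[O:3]2)cc1>>CC(=O)c1ccc([C:9]([C:2](Cl)=[C:6]=[O:8])=[O:3])cc1.[C-:4]#[O+:7]`

Each of the two reactions drawn here, read from left to right, is a loss of carbon monoxide from a furan-2,3-dione to an alpha-oxoketene.

Same in the methoxycarbonyloxy member and the 4-acetylphenyl member: a five-membered ring made of O3, C4, C6, C2 and C9. C4 carries the carbonyl oxygen O7, C6 carries the carbonyl oxygen O8, C2 carries the chlorine, and the ring double bond joins C2 and C9. Two bonds break, O3-C4 and C4-C6, and these are the two ring bonds of C4. C4 and O7 leave as carbon monoxide, the one product shared outright by both reactions, and C4-O7 rises to a triple bond. No new bond joins two atoms that were apart. The atoms left behind form an open chain: O3-C9 rises to a double bond, C2-C9 drops to a single bond, and C6-C2 rises to a double bond. That chain ends in the ketene unit, with C6 double-bonded to C2 and to O8.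

The one change is the group on C9. In the methoxycarbonyloxy member, C9 bears an oxygen linked to a carbonyl carbon, which carries a methoxy group. In the 4-acetylphenyl member, C9 bears a benzene ring directly, with an acetyl group on the ring carbon opposite. C9 is the ring atom next to O3, and both of its ring bonds change order. The atoms of the varied group stand outside the list of bonds that change as drawn, and in the open-chain product the group sits on the new carbonyl carbon C9.

The kind of energy and the level stay the same throughout: electronic energy, at B3LYP-D3(BJ)/def2-SVP; each structure is the one optimised in the gas phase, with the solvent model added by a single-point calculation; two barriers that lie 1.0 kcal/mol or less apart count as too close to call; either member's barrier starts from the reactant at its lowest located minimum.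

In the gas phase the barrier is 21.2 kcal/mol for the methoxycarbonyloxy member and 35.0 kcal/mol for the 4-acetylphenyl member, a gap of 13.8 kcal/mol with the methoxycarbonyloxy member as the lower.

In a conductor-like polarizable continuum model of acetonitrile one finds a barrier of 22.7 kcal/mol for the methoxycarbonyloxy member and of 37.7 kcal/mol for the 4-acetylphenyl member; the methoxycarbonyloxy member's is the lower by 15.0 kcal/mol.

Going from the gas phase to the conductor-like model of acetonitrile, the barrier of the methoxycarbonyloxy member moves by +1.5 kcal/mol, that of the 4-acetylphenyl member by +2.7 kcal/mol; with its sign, as the 4-acetylphenyl member's barrier less the methoxycarbonyloxy member's, the gap reads +13.8 kcal/mol and then +15.0 kcal/mol: a move of 1.2 kcal/mol.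

With 345 pairs of 238 reactions of this class counted, a single barrier moves by a median of 3.0 kcal/mol, the gap of a pair by a median of 0.4 kcal/mol, signs left aside; eight of ten gaps stay within 0.9 kcal/mol; 196 of the pairs have a gap that is called in the gas phase: in the conductor-like model of acetonitrile the order is kept in 183 of these, turned round in none and too close to call in 13; the count takes in this pair too.

Where a further pair of the class comes in, the gap in the gas phase stands for the gap in the conductor-like model of acetonitrile, give or take 0.9 kcal/mol in eight cases of ten; the barriers themselves move at least twice as far: 3.0 kcal/mol in the median against 0.4 kcal/mol; how true the continuum model is lies outside these numbers.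

Here the gap moves by 1.2 kcal/mol, which is beyond the allowance of 0.9 kcal/mol; the methoxycarbonyloxy member has the lower barrier in the gas phase and in the conductor-like model of acetonitrile alike: the order holds.

How often such an estimate holds was counted on some computed cases of the class; for further cases it may hold less often.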